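The forecaster could see the two drawn molecules, the drawn product and the list of bonds that change. It could not see any energy, any distance or any bond order. The reaction is `[C-:4]#[O+:1].[H]/N=[CH:3]\[C:5](N)=N/C>>[H]/N=[CH:3]\[C:4](=[O:1])/[C:5](N)=N\C`, and partner A is `[C-:4]#[O+:1]`, which bears O1 and C4, and partner B is `[H]/N=[CH:3]\[C:5](N)=N/C`, which bears C3 and C5. As drawn, C4-C5 forms, C4-C3 forms and C5-C3 breaks. No hydrogen moves.

How high should the barrier be? The forecaster reasoned that a carbon-carbon single bond would have to be cut with small compensation until both bonds to C4 were made. It thought that the small molecule would be a poor reaction partner, and it expected its lone pair to be only weakly nucleophilic. The forecaster concluded that no easy pathway should exist.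

Which of the forming bonds should be the tighter one at the saddle point? The forecaster judged that C3 should be the more electrophilic carbon, since it carries only a hydrogen and a nitrogen. It thought that C5 would be stabilised by its amino group and its second nitrogen. The lone pair of C4 was therefore expected to engage C3, so that C4-C3 should be the shorter contact. The forecaster pictured C4-C5 as the bond that would depend on migration of the amidine carbon, and it expected that bond to be the longer one.

Where on the path should the saddle point sit? The forecaster reasoned that the old bond would be stretched and both forming bonds partly made, so that the transition state should be central.

Now the geometry of the optimised saddle point. Three of the labelled atoms, C3, C4 and C5, form a ring there, and O1 stands outside it. Between the carbonyl carbon and the amidine carbon the calculation finds a C4-C5 distance of 1.46 Å at the transition state. The forecast of 2.05 Å for C4-C5 came out 0.59 Å too long.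

The contact to the imine carbon comes next: the same structure has a C4-C3 distance of 2.15 Å. On this distance, the forecast of 1.78 Å for C4-C3 came out 0.37 Å too short. The bond that breaks stands at a C5-C3 distance of 2.11 Å.

How far have the bonds come? For what follows, charges are IAO charges and bond orders are Wiberg bond orders in the IAO basis, at B3LYP-D3(BJ)/def2-SVP. In these terms C4-C5 has made 108% of its change in bond order at the transition state, while C4-C3 has made 32% of its change in bond order. For the old bond, C5-C3 has made 72% of its change in bond order, and on average the three forming and breaking bonds stand at 71% of their change in bond order. As to the place of the saddle point on the path: the blind forecast that the transition state would be central does not hold: this is a late transition state.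

What does the climb cost? A word on the convention: unless something else is named, an energy here is an electronic energy at ωB97M-V/def2-TZVP on geometries from B3LYP-D3(BJ)/def2-SVP in the gas phase, and a barrier is counted from the separated molecules. Across the three methods, the barrier in electronic energy above the separated molecules in the gas phase, always with the saddle point and the minima on both sides as optimised at B3LYP-D3(BJ)/def2-SVP, comes to 66.0 kcal/mol at B3LYP-D3(BJ)/def2-SVP, 78.3 kcal/mol at M06-2X/def2-TZVP and 80.0 kcal/mol at ωB97M-V/def2-TZVP. The blind forecast of 65.0 kcal/mol for the barrier in electronic energy above the separated molecules at ωB97M-V/def2-TZVP//B3LYP-D3(BJ)/def2-SVP in the gas phase came out 15.0 kcal/mol too low.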